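`C[C@H:6]1[CH:5]=[C:7](C=O)[CH2:9][C:1]1=[O:2]>>C/[CH:6]=[CH:5]/[C:7](C=O)=[CH2:9].[C-:1]#[O+:2]`

`COc1ccc([C:7]2=[CH:5][C@H:6](C)[C:1](=[O:2])[CH2:9]2)cc1>>COc1ccc([C:7](/[CH:5]=[CH:6]/C)=[CH2:9])cc1.[C-:1]#[O+:2]`

The pair shown is made of two reactions of a single class: from left to right as drawn, a cheletropic loss of carbon monoxide from a cyclic ketone to a diene each time.

Same in both, the formyl member and the 4-methoxyphenyl member: the left-hand side is a single molecule, a five-membered ring of C1, C6, C5, C7 and C9. C1 is the ketone carbon, double-bonded to O2; C6 is a stereocentre carrying a methyl group; C9 is a methylene carbon; C5 and C7 share the ring double bond. The right-hand side is two molecules each time: an open-chain diene and carbon monoxide, the latter made of C1 and O2.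

Gone on the right: C6-C1 and C9-C1, the two ring bonds to the ketone carbon, so the ring is open. C6-C5 rises to a double bond, C7-C9 rises to a double bond, and C5-C7 drops to a single bond. C1-O2 is drawn double on the left and triple on the right. The diene chain reads C6, C5, C7, C9, with the methyl group at the C6 end and a methylene end at C9, and the C6-C5 double bond is drawn trans.

The one changed group is the substituent on C7: a formyl group in the formyl member, a 4-methoxyphenyl group in the 4-methoxyphenyl member. It sits directly on C7 on both sides, so on an atom whose bonds change: a ring carbon on the left, an inner diene carbon on the right. On the left, C9 stands between C7 and C1.

In the solvent model no structure is relaxed again: reactants and products stand as optimised in the gas phase; one definition serves both members: right-hand side less left-hand side, taken between the separate, relaxed molecules of the two sides; which member has the lower, that is the more negative, reaction energy is said only for differences above 1.0 kcal/mol; only the medium changes; the reaction energies stay electronic and at B3LYP-D3(BJ)/def2-SVP.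

In the gas phase the formyl member shows a reaction energy of 28.5 kcal/mol, the 4-methoxyphenyl member one of 30.8 kcal/mol; the difference comes to 2.3 kcal/mol, and the lower value belongs to the formyl member.

In a conductor-like polarizable continuum model of toluene, 30.1 kcal/mol is computed as the reaction energy of the formyl member, 32.1 kcal/mol as that of the 4-methoxyphenyl member; the difference comes to 2.0 kcal/mol, and the lower value belongs to the formyl member.

The difference, the 4-methoxyphenyl member's reaction energy less the formyl member's, is itself a reaction energy: that of a formal exchange, the 4-methoxyphenyl member's reaction run forwards and the formyl member's run backwards.

As the medium changes, the formyl member's reaction energy shifts by +1.6 kcal/mol, the 4-methoxyphenyl member's by +1.3 kcal/mol; the difference reads +2.3 kcal/mol in the gas phase and +2.0 kcal/mol in the conductor-like model of toluene and so changes by 0.3 kcal/mol.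

From 264 reactions of this class 320 pairs were formed and counted: one reaction energy shifts by 1.3 kcal/mol and a pair's difference by 0.2 kcal/mol (median sizes); in eight pairs out of ten the difference changes by 0.4 kcal/mol at most; 192 pairs can be ranked in the gas phase, and in the conductor-like model of toluene the ranking is unchanged in 178, reversed in none and lost, as too close, in 14; that count includes this pair.

If a further pair from the class is to be judged, take the difference in the conductor-like model of toluene to be its value in the gas phase: within 0.4 kcal/mol of that value eight times out of ten; in 178 of the 192 ranked pairs the lower member stays the same; for a single reaction energy the median shift is 1.3 kcal/mol, two times the difference's 0.2 kcal/mol or more; the accuracy of the continuum model is not what these counts test.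

This pair's own difference changes by 0.3 kcal/mol between the two settings, within the rule's 0.4 kcal/mol; the formyl member stays the lower member, in the gas phase and in the conductor-like model of toluene.

How often such an estimate holds was counted on some computed cases of the class; for further cases it may hold less often.

B3LYP-D3(BJ)/def2-SVP puts the gas-phase reaction energies too high: on the same geometries ωB97M-V/def2-TZVP gives +24.5 kcal/mol for the formyl member and +25.3 kcal/mol for the 4-methoxyphenyl member. By those values the two reaction energies are too close to rank. In toluene, by the same solvent shifts as above, they become +26.1 kcal/mol for the formyl member and +26.6 kcal/mol for the 4-methoxyphenyl member, so there the two reaction energies are too close to rank.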